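`CCO/[C:7](=[C:2](\C)[CH-:9][N+:8]#[C:3]C)[CH3:10]`

C3, the nitrile carbon, carries a methyl group and is bonded to N8, which bears the formal positive charge. N8 is joined to C9, a carbon with one hydrogen and the formal negative charge. C9 is bonded to C2, which carries a methyl group and a double bond to C7. C7 bears an ethoxy group and the methyl carbon C10, and H10 is one of the hydrogens on C10. The reaction as drawn is `CCO/[C:7](=[C:2](\C)[CH-:9][N+:8]#[C:3]C)[CH3:10]>>CCO[C:7](/[C:2](C)=[CH:9]\[N:8]=[CH:3]\C)=[CH2:10]`. As drawn, from left to right, this step is a [1,6] shift of hydrogen from a methyl group, cis to the dipole on the far carbon of the vinyl group, to the nitrile carbon of a C-vinyl nitrile ylide, giving a 2-azatriene.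

Read from the drawing, H10 leaves C10 and ends on C3: the H10-C10 bond breaks and the H10-C3 bond forms. C10-C7 rises to a double bond, C7-C2 drops to a single bond, and C2-C9 rises to a double bond. The formal charges on N8 and C9 are gone in the product, and the carbon-nitrogen triple bond of the drawing is a double bond there. The ethoxy group stays on C7, which now carries a methylene end. The saddle point and the minima on both sides were optimised at B3LYP-D3(BJ)/def2-SVP, and every other level here is a single point on those structures. How high does the saddle point stand above the reactant minimum? How far does that number differ from level to level? What energy separates the two minima?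

Unless the sentence names something else, read every energy as electronic energy at B3LYP-D3(BJ)/def2-SVP in the gas phase and every barrier as measured from the minimum at the reactant end of the path. The series opens with the level that keeps the basis set of the geometry's own level: from B3LYP-D3(BJ)/def2-SVP to ωB97X-D/def2-SVP//B3LYP-D3(BJ)/def2-SVP the barrier, counted from the minimum at the reactant end of the path, rises by 1.2 kcal/mol; both barriers are in electronic energy in the gas phase. With the same functional on another basis set, from B3LYP-D3(BJ)/def2-SVP to ωB97X-D/6-311+G(d,p)//B3LYP-D3(BJ)/def2-SVP the barrier, counted from the minimum at the reactant end of the path, rises by 2.2 kcal/mol; both barriers are in electronic energy in the gas phase. The two remaining levels share one basis set. For the first of them, from B3LYP-D3(BJ)/def2-SVP to ωB97M-V/def2-TZVP//B3LYP-D3(BJ)/def2-SVP the barrier, counted from the minimum at the reactant end of the path, rises by 3.5 kcal/mol; both barriers are in electronic energy in the gas phase. For the second, from B3LYP-D3(BJ)/def2-SVP to M06-2X/def2-TZVP//B3LYP-D3(BJ)/def2-SVP the barrier, counted from the minimum at the reactant end of the path, rises by 4.4 kcal/mol; both barriers are in electronic energy in the gas phase.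

Now the barriers themselves. The geometry's own level gives a barrier that comes to 8.5 kcal/mol above the minimum at the reactant end of the path, in electronic energy at B3LYP-D3(BJ)/def2-SVP in the gas phase. The single points then yield a barrier that comes to 9.7 kcal/mol above the minimum at the reactant end of the path, in electronic energy at ωB97X-D/def2-SVP//B3LYP-D3(BJ)/def2-SVP in the gas phase. Next comes a barrier that comes to 10.7 kcal/mol above the minimum at the reactant end of the path, in electronic energy at ωB97X-D/6-311+G(d,p)//B3LYP-D3(BJ)/def2-SVP in the gas phase. The third single point yields a barrier that comes to 12.0 kcal/mol above the minimum at the reactant end of the path, in electronic energy at ωB97M-V/def2-TZVP//B3LYP-D3(BJ)/def2-SVP in the gas phase. The fourth yields a barrier that comes to 12.9 kcal/mol above the minimum at the reactant end of the path, in electronic energy at M06-2X/def2-TZVP//B3LYP-D3(BJ)/def2-SVP in the gas phase.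

Now the two minima, in the same sequence of levels. The geometry's own level gives a -21.3 kcal/mol reaction energy between the minima at the two ends of the path, in electronic energy at B3LYP-D3(BJ)/def2-SVP in the gas phase. The single points then yield a -24.0 kcal/mol reaction energy between the minima at the two ends of the path, in electronic energy at ωB97X-D/def2-SVP//B3LYP-D3(BJ)/def2-SVP in the gas phase. Next comes a -26.0 kcal/mol reaction energy between the minima at the two ends of the path, in electronic energy at ωB97X-D/6-311+G(d,p)//B3LYP-D3(BJ)/def2-SVP in the gas phase. The third single point yields a -27.2 kcal/mol reaction energy between the minima at the two ends of the path, in electronic energy at ωB97M-V/def2-TZVP//B3LYP-D3(BJ)/def2-SVP in the gas phase. The fourth yields a -25.1 kcal/mol reaction energy between the minima at the two ends of the path, in electronic energy at M06-2X/def2-TZVP//B3LYP-D3(BJ)/def2-SVP in the gas phase.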